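In `C[C@H:7]1[C:5](c2ccccc2F)=[CH:2][CH2:6][S:8]1(=O)=O>>C/[CH:7]=[C:5](\c1ccccc1F)[CH:2]=[CH2:6].O=[S:8]=O` the bonds to account for are C7-S8 and C6-S8: both break, and the sulfur leaves with its two oxygens. What else must change? S8 sits in a five-membered ring with C7, C5, C2 and C6, and the drawn double bond lies between C5 and C2. C7 carries the methyl group, C5 the fluorophenyl ring. On the product side C5-C2 drops to a single bond, C7-C5 rises to a double bond and C2-C6 rises to a double bond. As drawn, from left to right, this step is a cheletropic loss of sulfur dioxide from a 3-sulfolene to a diene.

What has to be known before any barrier can be trusted? Where the geometries come from, to begin with. The saddle point and the minima on both sides were optimised at B3LYP-D3(BJ)/def2-SVP in gas phase, and every other level in this account is a single point on those geometries. Two questions stand open. What does each other level do to the barrier? And how high is the saddle point at each of them?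

Barriers are counted from the reactant at its lowest located minimum; unless something else is named they are given in electronic energy, in the gas phase, at B3LYP-D3(BJ)/def2-SVP.

Take the single points one at a time, each against the geometry's own level. For the first of them, set against B3LYP-D3(BJ)/def2-SVP, B3LYP/6-31G(d)//B3LYP-D3(BJ)/def2-SVP raises the barrier, counted from the reactant at its lowest located minimum, by 3.1 kcal/mol, both in electronic energy in the gas phase. What of a second level, with another functional and another basis set? Here, set against B3LYP-D3(BJ)/def2-SVP, M06-2X/6-311+G(d,p)//B3LYP-D3(BJ)/def2-SVP raises the barrier, counted from the reactant at its lowest located minimum, by 8.2 kcal/mol, both in electronic energy in the gas phase. A third level brings its own answer: set against B3LYP-D3(BJ)/def2-SVP, PBE0-D3(BJ)/def2-SVP//B3LYP-D3(BJ)/def2-SVP raises the barrier, counted from the reactant at its lowest located minimum, by 7.2 kcal/mol, both in electronic energy in the gas phase. The remaining two levels share one functional and differ in basis set. With the first of this pair, set against B3LYP-D3(BJ)/def2-SVP, ωB97X-D/6-311+G(d,p)//B3LYP-D3(BJ)/def2-SVP raises the barrier, counted from the reactant at its lowest located minimum, by 9.2 kcal/mol, both in electronic energy in the gas phase. With the second, set against B3LYP-D3(BJ)/def2-SVP, ωB97X-D/def2-TZVP//B3LYP-D3(BJ)/def2-SVP raises the barrier, counted from the reactant at its lowest located minimum, by 13.4 kcal/mol, both in electronic energy in the gas phase.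

Differences alone leave the heights open. Where does the saddle point stand at each level? On the geometries optimised at B3LYP-D3(BJ)/def2-SVP, the saddle point's and those of the minima on both sides, the barrier in electronic energy above the reactant at its lowest located minimum in the gas phase comes to 19.3 kcal/mol at B3LYP-D3(BJ)/def2-SVP, 22.4 kcal/mol at B3LYP/6-31G(d), 27.5 kcal/mol at M06-2X/6-311+G(d,p), 26.5 kcal/mol at PBE0-D3(BJ)/def2-SVP, 28.5 kcal/mol at ωB97X-D/6-311+G(d,p) and 32.7 kcal/mol at ωB97X-D/def2-TZVP.

One question remains: what separates the two sides of the reaction once the diene and sulfur dioxide have parted? The calculation arrives at a reaction energy in electronic energy between the separate, relaxed molecules of the two sides at B3LYP-D3(BJ)/def2-SVP in the gas phase that comes to 10.5 kcal/mol and a reaction energy in electronic energy between the separate, relaxed molecules of the two sides at B3LYP/6-31G(d)//B3LYP-D3(BJ)/def2-SVP in the gas phase that comes to 6.7 kcal/mol. Next stand a reaction energy in electronic energy between the separate, relaxed molecules of the two sides at M06-2X/6-311+G(d,p)//B3LYP-D3(BJ)/def2-SVP in the gas phase that comes to 15.8 kcal/mol and a reaction energy in electronic energy between the separate, relaxed molecules of the two sides at PBE0-D3(BJ)/def2-SVP//B3LYP-D3(BJ)/def2-SVP in the gas phase that comes to 21.6 kcal/mol. The pair that shares a functional closes the account with a reaction energy in electronic energy between the separate, relaxed molecules of the two sides at ωB97X-D/6-311+G(d,p)//B3LYP-D3(BJ)/def2-SVP in the gas phase that comes to 14.0 kcal/mol and a reaction energy in electronic energy between the separate, relaxed molecules of the two sides at ωB97X-D/def2-TZVP//B3LYP-D3(BJ)/def2-SVP in the gas phase that comes to 18.3 kcal/mol.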